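For the step `C[CH2:9][OH:7].C[C:8](C)=[N:5]c1cccnc1>>C[CH:9]=[O:7].C[CH:8](C)[NH:5]c1cccnc1`, what barrier and what reaction energy does each level of theory assign to one and the same saddle point?

H9-C8 and H7-N5 have to form, while H9-C9 and O7-H7 have to break. On the left, H7 sits on O7 of the alcohol `C[CH2:9][OH:7]`, and H9 sits on C9, the carbon that carries O7, a methyl group and one further hydrogen. The imine `C[C:8](C)=[N:5]c1cccnc1` offers the two atoms that take these hydrogens: C8, which bears two methyl groups, and N5, which bears the six-membered ring. On the right, the former H7 stands on N5 and the former H9 stands on C8. C9-O7 rises to a double bond, which gives `CC=O`. C8-N5 drops to a single bond, which gives `C[CH:8](C)[NH:5]c1cccnc1`. The ring on N5 and the methyl groups on C8 keep their bonds as drawn. As drawn, from left to right, this step is an uncatalysed transfer of two hydrogens from an alcohol to an imine.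

The saddle point and the minima on both sides were optimised at B3LYP-D3(BJ)/def2-SVP, and every other level here is a single point on those geometries. Two things are open. How high does this saddle point lie above the separated molecules, and what does each other level do to that number? The setting, unless another is named: electronic energy, B3LYP-D3(BJ)/def2-SVP, the gas phase, with a barrier measured from the separated molecules.

Take the shifts one functional after another. The next level keeps the functional and takes another basis set, and going from B3LYP-D3(BJ)/def2-SVP to B3LYP-D3(BJ)/def2-TZVP//B3LYP-D3(BJ)/def2-SVP, in electronic energy in the gas phase, raises the barrier, counted from the separated molecules, by 6.4 kcal/mol. Another functional then enters at two basis sets. With the one, going from B3LYP-D3(BJ)/def2-SVP to M06-2X/6-31G(d)//B3LYP-D3(BJ)/def2-SVP, in electronic energy in the gas phase, raises the barrier, counted from the separated molecules, by 8.2 kcal/mol. With the other, going from B3LYP-D3(BJ)/def2-SVP to M06-2X/def2-TZVP//B3LYP-D3(BJ)/def2-SVP, in electronic energy in the gas phase, raises the barrier, counted from the separated molecules, by 11.8 kcal/mol. Two further functionals remain, each at one basis set. For the one, going from B3LYP-D3(BJ)/def2-SVP to ωB97M-V/def2-TZVP//B3LYP-D3(BJ)/def2-SVP, in electronic energy in the gas phase, raises the barrier, counted from the separated molecules, by 11.3 kcal/mol. For the other, going from B3LYP-D3(BJ)/def2-SVP to ωB97X-D/6-311+G(d,p)//B3LYP-D3(BJ)/def2-SVP, in electronic energy in the gas phase, raises the barrier, counted from the separated molecules, by 9.1 kcal/mol.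

What, then, are the barriers themselves, taken in the same order? Level after level on the same structures (the saddle point and the minima on both sides, from B3LYP-D3(BJ)/def2-SVP), the barrier in electronic energy above the separated molecules in the gas phase reads 17.7 kcal/mol at B3LYP-D3(BJ)/def2-SVP, 24.1 kcal/mol at B3LYP-D3(BJ)/def2-TZVP, 25.9 kcal/mol at M06-2X/6-31G(d), 29.5 kcal/mol at M06-2X/def2-TZVP, 29.0 kcal/mol at ωB97M-V/def2-TZVP and 26.8 kcal/mol at ωB97X-D/6-311+G(d,p).

Now the two sides of the step, with the products and the reactants each as separate molecules. On which side of zero does the reaction energy lie at each level? The calculation starts from a reaction energy of -8.0 kcal/mol between the separate, relaxed molecules of the two sides, in electronic energy at B3LYP-D3(BJ)/def2-SVP in the gas phase. The other basis set for that functional gives a reaction energy of -5.2 kcal/mol between the separate, relaxed molecules of the two sides, in electronic energy at B3LYP-D3(BJ)/def2-TZVP//B3LYP-D3(BJ)/def2-SVP in the gas phase. The next functional gives a reaction energy of -6.3 kcal/mol between the separate, relaxed molecules of the two sides, in electronic energy at M06-2X/6-31G(d)//B3LYP-D3(BJ)/def2-SVP in the gas phase. Its second basis set gives a reaction energy of -4.6 kcal/mol between the separate, relaxed molecules of the two sides, in electronic energy at M06-2X/def2-TZVP//B3LYP-D3(BJ)/def2-SVP in the gas phase. The two remaining levels close the series, one with a reaction energy of -5.5 kcal/mol between the separate, relaxed molecules of the two sides, in electronic energy at ωB97M-V/def2-TZVP//B3LYP-D3(BJ)/def2-SVP in the gas phase. The other comes out with a reaction energy of -6.2 kcal/mol between the separate, relaxed molecules of the two sides, in electronic energy at ωB97X-D/6-311+G(d,p)//B3LYP-D3(BJ)/def2-SVP in the gas phase.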